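How far along its path does the saddle point of `C1C[N+:7]([O-:5])=[CH:9]C1.C[CH:6]=[S:4]>>C[C@H:6]1[O:5][N:7]2CCC[C@H:9]2[S:4]1` lie, and which bonds have to be made and broken on the way?

Let us start with the bonds, reading the labels across the arrow. C9-S4 forms, and O5-C6 forms. Those are the two new bonds, and each of them joins one molecule to the other. C9-N7 drops to a single bond, and S4-C6 drops to a single bond. In the drawing, nothing breaks outright: every atom keeps the neighbours it had and gains one link to the other molecule or keeps its place in the chain.

As drawn, from left to right, this step is a 1,3-dipolar cycloaddition of a nitrone to a thiocarbonyl group.

Now take the two molecules one at a time, and keep your finger on the reacting atoms. The nitrone is `C1C[N+:7]([O-:5])=[CH:9]C1`. It is a ring of five atoms, made up of N7, C9 and three methylene groups. N7 carries the formal positive charge. O5 carries the formal negative charge, stands outside the ring and is bonded to N7 alone. C9 bears one hydrogen and a ring methylene group, and the other ring neighbour of N7 is a methylene group too.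

The thiocarbonyl partner is `C[CH:6]=[S:4]`. S4 is bonded to C6 and to nothing else. C6 bears a methyl group and one hydrogen.

Pair the ends up and you can see where the atoms go: the carbon C9 takes the sulfur S4, and the oxygen O5 takes the carbon C6. The result is `C[C@H:6]1[O:5][N:7]2CCC[C@H:9]2[S:4]1`. Look at what each reacting atom holds there. O5 is now bonded to N7 and C6, and S4 is bonded to C9 and C6. C6 still bears its methyl group and its hydrogen, and C9 still bears its hydrogen and its ring methylene group. Both C6 and C9 are drawn as stereocentres. The new ring runs through C6, O5, N7, C9 and S4, and it shares C9-N7 with the old ring.

At the saddle point the reacting atoms form a ring of five atoms, and the path is the endo one.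

Energies are electronic, at B3LYP-D3(BJ)/def2-SVP in the gas phase, counted from the complex of the two partners; how far a bond has come means the share made of its change in Wiberg bond order between the path's two ends. The step has a barrier of 2.5 kcal/mol and a reaction energy of -14.9 kcal/mol. At the saddle point C9-S4 measures 2.55 Å (bond order 0.30) and O5-C6 measures 1.96 Å (bond order 0.43). 34%: so far, on the mean, the two forming bonds have come at the saddle point; over 32 steps of the class, computed alike, the median is 34%, and the middle eight tenths run from 28% to 39%: this step lies inside that span. Of these steps the half with a reaction energy of -15.2 kcal/mol or under has its saddle points at a median of 32%, the other half at 37%: in this class the bonds have come less far at the saddle points of the more downhill steps; this step is of the less downhill half. Three classes computed alike, in the order of their median reaction energies, each with that median and with the median of how far the bonds have come at its saddle points: 55 steps of the kind a 1,3-dipolar cycloaddition of a nitrile sulfide to a nitrile: -51.7 kcal/mol, 20%; this step's own class, 32 steps: -15.2 kcal/mol, 34%; 330 steps of the kind a four-electron ring opening of a 1-azetine: -6.0 kcal/mol, 47%. A next step of this step's class has 6 points to allow for around the class's median: eight of ten or more of its steps keep within that; less far the more downhill that next step is.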